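Three bonds have to be made and two broken in `CO/[CH:8]=[CH:1]/C.C[C:2](=[O:6])[O:9][OH:10]>>CO[C@H:8]1[C@H:1](C)[O:10]1.C[C:2]([OH:6])=[O:9]`: C1-O10, C8-O10 and H10-O6 form, while O10-H10 and O10-O9 break. Atom O10 ends up on both alkene carbons, C1 and C8, and H10 ends up on O6. Around these changes, C1-C8 drops to a single bond, C2-O6 drops to a single bond and O9-C2 gains double-bond character. The methoxy group stays on C8 and the methyl group stays on C1. One product, `CO[C@@H]1O[C@H]1C`, carries a three-membered ring of two carbons and one oxygen; the other is `CC(=O)O`.

As drawn, from left to right, this step is an epoxidation of an alkene by a peracid (the Prilezhaev reaction).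

How high is the barrier of this step? One saddle point can be quoted as several numbers, all correct. Which kind of energy is meant, and from which starting point is it counted?

Unless something else is named, an energy here is an electronic energy at ωB97M-V/def2-TZVP on geometries from B3LYP-D3(BJ)/def2-SVP in the gas phase, and a barrier is counted from the separated molecules. On that convention the calculation gives a 19.2 kcal/mol barrier in electronic energy above the separated molecules at ωB97M-V/def2-TZVP//B3LYP-D3(BJ)/def2-SVP in the gas phase.

Now the ladder of energies, taken one rung at a time from that bare electronic value. Its first rung brings a 19.2 kcal/mol barrier in electronic energy with zero-point energy above the separated molecules at ωB97M-V/def2-TZVP//B3LYP-D3(BJ)/def2-SVP in the gas phase. The second rung is a 19.2 kcal/mol barrier in enthalpy above the separated molecules at ωB97M-V/def2-TZVP//B3LYP-D3(BJ)/def2-SVP in the gas phase. The third is a 30.4 kcal/mol barrier in free energy (harmonic, 1 atm) above the separated molecules at ωB97M-V/def2-TZVP//B3LYP-D3(BJ)/def2-SVP in the gas phase.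

The treatment of low modes after Grimme places the entropy of each vibration between that of a harmonic oscillator and that of a free rotor, closer to the rotor the softer the vibration, and it leaves zero-point energy and enthalpy harmonic. With the vibrations handled in this way, the saddle point has a 31.4 kcal/mol barrier in free energy (low modes after Grimme, 1 atm) above the separated molecules at ωB97M-V/def2-TZVP//B3LYP-D3(BJ)/def2-SVP in the gas phase.

The remaining rung is the standard state, and each treatment of the vibrations has its own value there. The harmonic treatment brings a 28.5 kcal/mol barrier in free energy (harmonic, 1 M) above the separated molecules at ωB97M-V/def2-TZVP//B3LYP-D3(BJ)/def2-SVP in the gas phase. The treatment after Grimme brings a 29.5 kcal/mol barrier in free energy (low modes after Grimme, 1 M) above the separated molecules at ωB97M-V/def2-TZVP//B3LYP-D3(BJ)/def2-SVP in the gas phase.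

So far every barrier has been counted from the separated molecules. The two partners also form a complex, the minimum at the reactant end of the path, and that minimum is a starting point of its own. The saddle point now carries a 24.0 kcal/mol barrier in electronic energy above the complex of the two partners at ωB97M-V/def2-TZVP//B3LYP-D3(BJ)/def2-SVP in the gas phase. Its enthalpy counterpart is a 22.9 kcal/mol barrier in enthalpy above the complex of the two partners at ωB97M-V/def2-TZVP//B3LYP-D3(BJ)/def2-SVP in the gas phase. The top rung of the ladder gives a 24.4 kcal/mol barrier in free energy (low modes after Grimme, 1 M) above the complex of the two partners at ωB97M-V/def2-TZVP//B3LYP-D3(BJ)/def2-SVP in the gas phase.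

What remains is where the step leads. The path has a reaction energy in electronic energy between the minima at the two ends of the path at B3LYP-D3(BJ)/def2-SVP in the gas phase that comes to -57.4 kcal/mol. The step has a reaction energy in electronic energy between the minima at the two ends of the path at ωB97M-V/def2-TZVP//B3LYP-D3(BJ)/def2-SVP in the gas phase that comes to -57.4 kcal/mol.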